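I start with the drawing. My reactant is `CO[C:2](=[CH2:5])[O:4][CH2:3]/[CH:9]=[CH:1]/F`. C2 carries a methoxy group, and it also carries O4 and a double bond to the methylene carbon C5. O4 links C2 to C3, a second methylene carbon. C3 is joined to C9, and C9 has a double bond to C1. C1 carries the fluorine and one hydrogen. I walk the chain now: C5, C2, O4, C3, C9, C1. That is six atoms, with C5 at one end and C1 at the other.

Next I commit to the bond changes. C5-C1 forms. O4-C3 breaks. C2-O4 rises to a double bond. C3-C9 rises to a double bond. C5-C2 drops to a single bond, and C9-C1 drops to a single bond. One bond forms and one breaks, and the four others only change order.

I read the product side as well. C2 keeps the methoxy group and now has a double bond to O4, which gives an ester group. C5 links C2 to C1. C1 carries the fluorine, C5, C9 and a hydrogen. Those are four different groups, so C1 is a stereocentre.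

Now I come to the fork. Both paths change the same bonds, and they go by two names: chair and boat. In each, the reacting atoms form a ring of six atoms at the transition state. The products are drawn as mirror images, but the hand at C1 is arbitrary, since each path gives both enantiomers equally. As drawn, the chair path leads to `C=C[C@@H](F)CC(=O)OC`, and the boat path leads to `C=C[C@H](F)CC(=O)OC`.

Before any numbers, I note what a forecaster would make of these structures alone. The forecaster reasoned that an open-chain system of this kind should strongly prefer the chair. The forecaster reasoned that the boat would suffer from eclipsing along the forming and breaking bonds. The forecaster thought that the methoxy group outside the ring should stay out of the matter. The forecaster thought that the fluorine on C1 would do the chair no harm. In the boat, the fluorine would add some repulsion with the oxygen lone pairs. The forecaster reasoned that the fluorine should also weaken the forming bond, and that this would narrow the chair's edge without reversing it. The forecaster expected that the chair path would have the lower barrier. The forecaster expected that the gap would be the usual one for an unconstrained system, trimmed somewhat by the polar character of the rearrangement.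

Time for energies. The level is ωB97M-V/def2-TZVP//B3LYP-D3(BJ)/def2-SVP in the gas phase and the energies are given in electronic energy, unless something else is named; a barrier is counted from the reactant at its lowest located minimum. The blind forecast that the chair path would have the lower barrier holds: the barrier in electronic energy above the reactant at its lowest located minimum at ωB97M-V/def2-TZVP//B3LYP-D3(BJ)/def2-SVP in the gas phase on the boat path, 27.4 kcal/mol, is higher than that on the chair path, 24.7 kcal/mol. Now the size of the gap. The blind forecast of 3.0 kcal/mol for the gap by which the chair path would lie below the other, both barriers taken in electronic energy above the reactant at its lowest located minimum at ωB97M-V/def2-TZVP//B3LYP-D3(BJ)/def2-SVP in the gas phase, came out 0.3 kcal/mol too large, which counts as a hit.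

I turn to the geometries, and I fix my terms for them. By bond order is meant the Wiberg bond order in the IAO basis, by charge the IAO charge, at B3LYP-D3(BJ)/def2-SVP. I take the chair path and ask about the forming and the breaking bond at its saddle point. The optimised structure has 2.44 Å for C5-C1 and 1.87 Å for O4-C3 at the chair transition state. O4-C3 is further along than C5-C1 at the chair transition state.

I put the same two questions to the boat path. Its optimised structure has 2.52 Å for C5-C1 and 1.89 Å for O4-C3 at the boat transition state. At the boat transition state, C5-C1 is less advanced than O4-C3.

Where on the path do the two saddle points stand? The transition state is early in both paths.

Now I set the two paths side by side and commit to a verdict. The chair path is favoured over the boat path, of the paths computed. In the calculation, the barrier in electronic energy above the reactant at its lowest located minimum at ωB97M-V/def2-TZVP//B3LYP-D3(BJ)/def2-SVP in the gas phase of the chair path lies 2.7 kcal/mol below that of the boat path.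

Next I look at the two saddle points themselves, one question at a time. I begin with what they share. The two paths are about the same in the O4-C3 distance, the charge on C5, the charge on O4, the charge on C3 and the charge on C1, all at the transition state. Then the forming bond. C5-C1 at the boat transition state, 2.52 Å, is longer than that bond at the chair transition state, 2.44 Å.

Does the barrier go with the C5-C1 distance at the transition state?

In this pair the lower barrier in electronic energy above the reactant at its lowest located minimum at ωB97M-V/def2-TZVP//B3LYP-D3(BJ)/def2-SVP in the gas phase goes with the shorter C5-C1 distance at the transition state.

Now the reaction energies. The reaction energy in electronic energy between the separate, relaxed molecules of the two sides at ωB97M-V/def2-TZVP//B3LYP-D3(BJ)/def2-SVP in the gas phase on the boat path, -37.2 kcal/mol, and that on the chair path, -37.2 kcal/mol, are about the same.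

One pair of barriers remains, from the method used for the geometries. The barrier in electronic energy above the reactant at its lowest located minimum at B3LYP-D3(BJ)/def2-SVP in the gas phase on the chair path, 19.9 kcal/mol, is lower than that on the boat path, 22.1 kcal/mol.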